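In the reactant `[H]/[N:8]=[CH:2]/[O:7][CH2:9]C=O` the carbon C2 carries one hydrogen, is doubly bonded to the imine nitrogen N8 and singly bonded to the oxygen O7. N8 bears a single hydrogen. O7 is in turn bonded to the methylene carbon C9, and C9 carries an aldehyde group that takes no part in the drawn change. In the product `O=C[CH2:9][NH:8][CH:2]=[O:7]` the same methylene carbon sits on nitrogen, and the oxygen is left as the carbonyl oxygen of a formamide unit.

Reading the two drawings against each other gives the bookkeeping. N8-C9 forms. O7-C9 breaks. C2-O7 rises to a double bond, and N8-C2 drops to a single bond. The methylene group thus migrates from oxygen to nitrogen across C2, and at the saddle point the reacting atoms N8, C2, O7 and C9 form a ring of four atoms. The hydrogen on N8 stays where it is, as does the hydrogen on C2.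

The saddle point and the minima on either side of it were optimised once, and the remaining levels are single points on those structures. Two questions are open for this case. How high is the barrier to the migration? How much does that number move when the functional and basis set are exchanged? To fix the convention for what comes next: the level is B3LYP-D3(BJ)/def2-SVP in the gas phase and the energies are given in electronic energy, unless something else is named; a barrier is counted from the minimum at the reactant end of the path.

For the migration of C9 the calculation gives a barrier of 49.7 kcal/mol in electronic energy above the minimum at the reactant end of the path at B3LYP-D3(BJ)/def2-SVP in the gas phase. Removing the dispersion term from the same functional gives a barrier of 50.2 kcal/mol in electronic energy above the minimum at the reactant end of the path at B3LYP/def2-SVP//B3LYP-D3(BJ)/def2-SVP in the gas phase. Next in the series comes a barrier of 59.4 kcal/mol in electronic energy above the minimum at the reactant end of the path at M06-2X/def2-TZVP//B3LYP-D3(BJ)/def2-SVP in the gas phase. The remaining functional yields a barrier of 54.7 kcal/mol in electronic energy above the minimum at the reactant end of the path at ωB97M-V/def2-TZVP//B3LYP-D3(BJ)/def2-SVP in the gas phase.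

The energy balance of the step is treated in the same order. The calculation gives a reaction energy of -18.8 kcal/mol in electronic energy between the minima at the two ends of the path at B3LYP-D3(BJ)/def2-SVP in the gas phase. The dispersion-free variant gives a reaction energy of -19.0 kcal/mol in electronic energy between the minima at the two ends of the path at B3LYP/def2-SVP//B3LYP-D3(BJ)/def2-SVP in the gas phase. It is followed by a reaction energy of -15.1 kcal/mol in electronic energy between the minima at the two ends of the path at M06-2X/def2-TZVP//B3LYP-D3(BJ)/def2-SVP in the gas phase, and the series closes with a reaction energy of -16.2 kcal/mol in electronic energy between the minima at the two ends of the path at ωB97M-V/def2-TZVP//B3LYP-D3(BJ)/def2-SVP in the gas phase.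

What remains is the displacement of the barrier against the level of the geometries, for this saddle point alone. According to the calculation, going from B3LYP-D3(BJ)/def2-SVP to B3LYP/def2-SVP//B3LYP-D3(BJ)/def2-SVP, in electronic energy in the gas phase, moves the barrier, counted from the minimum at the reactant end of the path, by 0.5 kcal/mol, which counts as about the same. For the second comparison, going from B3LYP-D3(BJ)/def2-SVP to M06-2X/def2-TZVP//B3LYP-D3(BJ)/def2-SVP, in electronic energy in the gas phase, raises the barrier, counted from the minimum at the reactant end of the path, by 9.8 kcal/mol. Finally, going from B3LYP-D3(BJ)/def2-SVP to ωB97M-V/def2-TZVP//B3LYP-D3(BJ)/def2-SVP, in electronic energy in the gas phase, raises the barrier, counted from the minimum at the reactant end of the path, by 5.0 kcal/mol.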